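The structures as drawn set the question: `C/[N:8]=[N+:6](\C)[N-:1]c1ccc(Br)cc1.Br[C:9]#[CH:5]>>C[N:8]1[N:6](C)[N:1](c2ccc(Br)cc2)[CH:5]=[C:9]1Br`. In the azimine chain, N8 carries a methyl group and N6 carries a second methyl group with the formal positive charge. N1 carries the formal negative charge and a phenyl ring with bromine para to the nitrogen. On the alkyne, C9 carries bromine and C5 carries hydrogen.

As drawn, from left to right, this step is a 1,3-dipolar cycloaddition of an azimine to an alkyne.

Two bonds form, N8-C9 and N1-C5, and they close a ring of five atoms in the product. N8-N6 drops to a single bond. C9-C5, a triple bond in the alkyne, is a double bond in the product. In the product, the bromine stands on the ring carbon bonded to N8, and the hydrogen on the carbon bonded to N1.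

From these structures the forecaster reasoned that the dipole would have to bend and lose some delocalisation. It reasoned that the alkyne would have to distort. The forecaster expected a barrier below the middle of the range for concerted cycloadditions because the charge-separated dipole should be quite reactive and the bromoalkyne activated. The forecaster reasoned that two pi bonds would be traded for two new nitrogen-carbon sigma bonds. Loss of delocalisation in the dipole should offset part of this. The forecaster expected a negative reaction energy.

How high does the saddle point stand above the starting molecules? The answer needs a convention. Unless something else is named, an energy here is an electronic energy at ωB97M-V/def2-TZVP on geometries from B3LYP-D3(BJ)/def2-SVP in the gas phase, and a barrier is counted from the separated molecules. In the calculation, the step has a 15.1 kcal/mol barrier in electronic energy above the separated molecules at ωB97M-V/def2-TZVP//B3LYP-D3(BJ)/def2-SVP in the gas phase. The blind forecast of 14.0 kcal/mol for the barrier in electronic energy above the separated molecules at ωB97M-V/def2-TZVP//B3LYP-D3(BJ)/def2-SVP in the gas phase lies 1.1 kcal/mol under the calculated value and counts as a hit.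

What happens when only the level changes and the structures stay as they are? With the saddle point and the minima on both sides kept as optimised at B3LYP-D3(BJ)/def2-SVP, the barrier in electronic energy above the separated molecules in the gas phase comes to 11.3 kcal/mol at B3LYP-D3(BJ)/def2-SVP, 12.4 kcal/mol at M06-2X/6-31G(d), 14.5 kcal/mol at ωB97X-D/def2-SVP, 18.3 kcal/mol at ωB97X-D/def2-TZVP and 15.1 kcal/mol at ωB97M-V/def2-TZVP. Taking the geometry's own level as the reference, in electronic energy in the gas phase, the change from B3LYP-D3(BJ)/def2-SVP to M06-2X/6-31G(d)//B3LYP-D3(BJ)/def2-SVP raises the barrier, counted from the separated molecules, by 1.1 kcal/mol. On that same reference, in electronic energy in the gas phase, the change from B3LYP-D3(BJ)/def2-SVP to ωB97X-D/def2-SVP//B3LYP-D3(BJ)/def2-SVP raises the barrier, counted from the separated molecules, by 3.2 kcal/mol. In electronic energy in the gas phase, the change from B3LYP-D3(BJ)/def2-SVP to ωB97X-D/def2-TZVP//B3LYP-D3(BJ)/def2-SVP raises the barrier, counted from the separated molecules, by 6.9 kcal/mol.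

The path ends in the ring. The step has a reaction energy in electronic energy between the minima at the two ends of the path at B3LYP-D3(BJ)/def2-SVP in the gas phase that comes to -47.3 kcal/mol. It also has a reaction energy in electronic energy between the minima at the two ends of the path at ωB97M-V/def2-TZVP//B3LYP-D3(BJ)/def2-SVP in the gas phase that comes to -49.8 kcal/mol. The calculation adds a reaction energy in electronic energy between the separate, relaxed molecules of the two sides at ωB97M-V/def2-TZVP//B3LYP-D3(BJ)/def2-SVP in the gas phase that comes to -61.9 kcal/mol. The blind forecast of -45.0 kcal/mol for the reaction energy in electronic energy between the separate, relaxed molecules of the two sides at ωB97M-V/def2-TZVP//B3LYP-D3(BJ)/def2-SVP in the gas phase lies 16.9 kcal/mol over the calculated value.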